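Which bonds have to be made and broken on the way through `FC(F)(F)c1cccc([N:8]=[N+:3]=[N-:1])c1.C[CH:6]=[CH2:4]>>C[C@H:6]1[N:8](c2cccc(C(F)(F)F)c2)[N:3]=[N:1][CH2:4]1`? N8-C6 forms, joining the nitrogen that bears the aryl ring to the carbon that bears the methyl group. N1-C4 forms, joining the terminal nitrogen to the methylene end. The drawing marks no bond as broken outright, yet N8-N3 drops to a single bond, and C6-C4 drops to a single bond. The step drawn here, read from left to right, is a 1,3-dipolar cycloaddition of an azide to an alkene.

Where do the structures behind any number come from? The saddle point and the minima on both sides were optimised at B3LYP-D3(BJ)/def2-SVP, in gas phase, and at that saddle point the reacting atoms N8, N3, N1, C4 and C6 form a ring of five atoms. Every other level is a single point on those geometries. How high is the barrier, level by level? And how far does each level stand from the geometry's own?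

Unless something else is named, barriers are counted from the separated molecules and given in electronic energy, in the gas phase, at B3LYP-D3(BJ)/def2-SVP. The geometry's own level brings a barrier of 12.1 kcal/mol at B3LYP-D3(BJ)/def2-SVP in the gas phase, in electronic energy, above the separated molecules. Is that number a property of the saddle point alone, or of the level too? A single point on the same geometries brings a barrier of 18.9 kcal/mol at B3LYP/def2-SVP//B3LYP-D3(BJ)/def2-SVP in the gas phase, in electronic energy, above the separated molecules. A further one yields a barrier of 15.6 kcal/mol at M06-2X/6-31G(d)//B3LYP-D3(BJ)/def2-SVP in the gas phase, in electronic energy, above the separated molecules. What of the remaining levels? One of them brings a barrier of 17.0 kcal/mol at ωB97X-D/6-311+G(d,p)//B3LYP-D3(BJ)/def2-SVP in the gas phase, in electronic energy, above the separated molecules. Its namesake with the other basis set yields a barrier of 19.8 kcal/mol at ωB97X-D/def2-TZVP//B3LYP-D3(BJ)/def2-SVP in the gas phase, in electronic energy, above the separated molecules. The remaining barrier to ask for is a barrier of 18.5 kcal/mol at ωB97M-V/def2-TZVP//B3LYP-D3(BJ)/def2-SVP in the gas phase, in electronic energy, above the separated molecules.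

What of the two sides of the step, the product against the reactants? The geometry's own level brings a -29.5 kcal/mol reaction energy at B3LYP-D3(BJ)/def2-SVP in the gas phase, in electronic energy, between the separate, relaxed molecules of the two sides. The next single point yields a -22.6 kcal/mol reaction energy at B3LYP/def2-SVP//B3LYP-D3(BJ)/def2-SVP in the gas phase, in electronic energy, between the separate, relaxed molecules of the two sides. Then comes a -36.7 kcal/mol reaction energy at M06-2X/6-31G(d)//B3LYP-D3(BJ)/def2-SVP in the gas phase, in electronic energy, between the separate, relaxed molecules of the two sides. The calculation continues with a -33.3 kcal/mol reaction energy at ωB97X-D/6-311+G(d,p)//B3LYP-D3(BJ)/def2-SVP in the gas phase, in electronic energy, between the separate, relaxed molecules of the two sides. Its namesake has a -30.1 kcal/mol reaction energy at ωB97X-D/def2-TZVP//B3LYP-D3(BJ)/def2-SVP in the gas phase, in electronic energy, between the separate, relaxed molecules of the two sides. The remaining level brings a -32.0 kcal/mol reaction energy at ωB97M-V/def2-TZVP//B3LYP-D3(BJ)/def2-SVP in the gas phase, in electronic energy, between the separate, relaxed molecules of the two sides.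

Back to the barrier, and to the gap that each level opens from the geometry's own. In the same order of levels, set against B3LYP-D3(BJ)/def2-SVP, B3LYP/def2-SVP//B3LYP-D3(BJ)/def2-SVP raises the barrier, counted from the separated molecules, by 6.8 kcal/mol; both barriers are in electronic energy in the gas phase. Next in that order, set against B3LYP-D3(BJ)/def2-SVP, M06-2X/6-31G(d)//B3LYP-D3(BJ)/def2-SVP raises the barrier, counted from the separated molecules, by 3.5 kcal/mol; both barriers are in electronic energy in the gas phase. Then, set against B3LYP-D3(BJ)/def2-SVP, ωB97X-D/6-311+G(d,p)//B3LYP-D3(BJ)/def2-SVP raises the barrier, counted from the separated molecules, by 4.9 kcal/mol; both barriers are in electronic energy in the gas phase. For the namesake with the other basis set, set against B3LYP-D3(BJ)/def2-SVP, ωB97X-D/def2-TZVP//B3LYP-D3(BJ)/def2-SVP raises the barrier, counted from the separated molecules, by 7.7 kcal/mol; both barriers are in electronic energy in the gas phase. And at the end of the row, set against B3LYP-D3(BJ)/def2-SVP, ωB97M-V/def2-TZVP//B3LYP-D3(BJ)/def2-SVP raises the barrier, counted from the separated molecules, by 6.4 kcal/mol; both barriers are in electronic energy in the gas phase.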